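Notes to self on `CC[O-:4].[CH3:1][Br:3]>>CC[O:4][CH3:1].[Br-:3]`, starting from what the drawings show. The reacting oxygen O4 carries the formal negative charge and is bonded to the methylene carbon of an ethyl group, nothing else. The reacting carbon C1 is a methyl carbon: three hydrogens and the bromine Br3, no other carbon attached. On the product side O4 is bonded to both the ethyl group and C1, giving the ether `CCOC`, and Br3 is alone and holds the negative charge as `[Br-]`.

So the bookkeeping is short. O4-C1 forms. C1-Br3 breaks. The hydrogens on C1 and the ethyl chain keep their bonds as drawn, and the formal charge passes from oxygen to bromine.

Questions to carry along the path. Does the exchange at C1 go through an intermediate, or in a single pass? Where in the stretch of bond change does the top of the energy profile lie? How long are the two changing bonds near that top, and what bond orders do they have there? How high is the barrier? And at what points do the two bonds each reach the middle of their own change?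

Two conventions are needed to read anything below. On the electronic bookkeeping, by bond order is meant the Wiberg bond order in the IAO basis, by charge the IAO charge. On the energetics, energies are given in electronic energy at B3LYP-D3(BJ)/ma-def2-SVP (with p functions on hydrogen) in a conductor-like polarizable continuum model of acetonitrile, unless something else is named, and a barrier is counted from the complex of the two partners; the geometries were optimised in that medium too.

Shape of the profile to begin with: the path runs in one stage.

Now walk from the reactant end. The thing to look at near the top is the pair of distances around C1, oxygen on one side and bromine on the other. In the calculation, 25% into the stretch of the path in which the bonds change, the electronic energy at B3LYP-D3(BJ)/ma-def2-SVP (with p functions on hydrogen) in a conductor-like polarizable continuum model of acetonitrile stands at 5.5 kcal/mol above the complex of the two partners; O4-C1 is 2.34 Å long (bond order 0.21), C1-Br3 is 2.20 Å long (0.72).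

Where exactly is the top? Along this coordinate, the transition state comes at 28% of the stretch of the path in which the bonds change. As a label for its position, judged by how far the bond changes have come, the transition state is early.

Next thing to look at is each bond's own midpoint, taken one at a time. For the bond to bromine, C1-Br3 reaches half of its change at 43% of the stretch of the path in which the bonds change. For the bond to oxygen, O4-C1 reaches half of its change at 52% of that stretch.

Then move on past the top toward the product end and look again at the same two distances and at where the energy stands relative to the complex. Here, 76% into the stretch of the path in which the bonds change, the electronic energy at B3LYP-D3(BJ)/ma-def2-SVP (with p functions on hydrogen) in a conductor-like polarizable continuum model of acetonitrile stands at 18.4 kcal/mol below the complex of the two partners; O4-C1 is 1.76 Å long (bond order 0.76), C1-Br3 is 2.66 Å long (0.14).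

That leaves the height of the barrier. The path's own level yields a barrier of 5.6 kcal/mol in electronic energy above the complex of the two partners at B3LYP-D3(BJ)/ma-def2-SVP (with p functions on hydrogen) in a conductor-like polarizable continuum model of acetonitrile. A single-point check on the same geometries comes out as a barrier of 8.0 kcal/mol in electronic energy above the complex of the two partners at ωB97M-V/def2-TZVP//B3LYP-D3(BJ)/ma-def2-SVP (with p functions on hydrogen) in a conductor-like polarizable continuum model of acetonitrile.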